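In `C[C:9](C)=[CH2:8].C[C:3](N)=[O:1]>>C[C@@:3]1(N)[O:1][C:9](C)(C)[CH2:8]1`, C3-C8 and O1-C9 have to form, while C9-C8 and C3-O1 each drop to a single bond. What changes in this step is this: a carbon-carbon bond forms, a carbon-oxygen bond forms, a carbon-carbon double bond becomes a single bond and a carbon-oxygen double bond becomes a single bond; the class of this step holds steps that start from two molecules, taken from a public data set and computed anew, that share one pattern of such changes with it. In the steps of one class the same bonds change and the same ones share an atom; the members have at most 10 non-hydrogen atoms.

One molecule is isobutene, `C[C:9](C)=[CH2:8]`. Its double bond joins C9 and C8. C8 is a methylene end with two hydrogens, and C9 carries two methyl groups and bears no hydrogen. The other molecule is acetamide, `C[C:3](N)=[O:1]`. C3 is its carbonyl carbon and carries a methyl group and an amino group. O1 is the carbonyl oxygen, bonded to C3 alone. Neither molecule carries a formal charge as drawn. The methylene end of the alkene meets the carbonyl carbon, and the carbon with the two methyl groups meets the carbonyl oxygen. The product, `C[C@@:3]1(N)[O:1][C:9](C)(C)[CH2:8]1`, has a new four-membered ring made of C3, O1, C9 and C8. C3 now bears its methyl group, its amino group, O1 and C8, and it is drawn as a stereocentre with one configuration. C9 bears its two methyl groups, O1 and C8. C8 is a ring methylene between C3 and C9, and O1 is a ring oxygen between C3 and C9.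

The two barriers told here count from the separated molecules; in this class two molecules meet at the saddle point; all at B3LYP-D3(BJ)/def2-SVP, geometries and harmonic frequencies too, as ideal gases at 298.15 K and 1 atm each. A Gibbs free energy of activation adds to the electronic barrier the changes in zero-point energy, thermal enthalpy and, times minus the temperature, entropy. This step has an electronic barrier of 53.3 kcal/mol; in free energy it stands at 67.9 kcal/mol: a correction of +14.6 kcal/mol. At the saddle point the two partners travel and tumble as one body; the free motion that is lost shows in the entropy term, +14.8 kcal/mol by itself. Among 181 steps of this class the correction runs from +12.1 kcal/mol to +15.3 kcal/mol in four cases of five, with +13.7 kcal/mol as its median; the step told here lies inside that range. An estimate for a further step of the class: its electronic barrier and 13.7 kcal/mol on top, give or take 1.6 kcal/mol; at least four counted steps in five bear that out. For this step the sum is 67.0 kcal/mol, the computed barrier 67.9 kcal/mol: a gap of 0.9 kcal/mol, inside the margin.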